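In `CC/[CH:9]=[N+:3](/C)[O-:8].NC(=O)[CH:1]=[CH2:4]>>CC[C@H:9]1[N:3](C)[O:8][CH2:4][C@@H:1]1C(N)=O`, which bonds have to be made and changed, and what happens to the barrier between two kinds of calculation?

The bonds to make are C9-C1 and O8-C4: C9-C1 forms between the nitrone carbon and the inner carbon of the alkene, and O8-C4 forms between the nitrone oxygen and the terminal carbon of the alkene.

As drawn, from left to right, this step is a 1,3-dipolar cycloaddition of a nitrone to an alkene.

Take the nitrone, `CC/[CH:9]=[N+:3](/C)[O-:8]`. C9 carries an ethyl group and one hydrogen, and it is double-bonded to N3. N3 bears a methyl group and O8, and it carries a formal positive charge. O8 is bonded to N3 alone and carries a formal negative charge. The atoms O8, N3 and C9 are the part of this molecule that reacts.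

The alkene partner is acrylamide, `NC(=O)[CH:1]=[CH2:4]`. Its double bond joins C1 and C4. C1 carries the primary amide group and one hydrogen, and C4 is a methylene end with two hydrogens.

Reading the drawing across the arrow, C9-N3 drops to a single bond and C1-C4 drops to a single bond. The product, `CC[C@H:9]1[N:3](C)[O:8][CH2:4][C@@H:1]1C(N)=O`, has a new five-membered ring, closed by the two new bonds, and its formal charges are gone. C9 now bears the ethyl group and C1 the amide group, each as a new stereocentre in the ring. C4 is a ring methylene bonded to O8, and N3 is a neutral ring nitrogen with its methyl group.

In the calculation the transition state is endo, with the amide carbonyl group s-cis to the C1-C4 double bond. At the saddle point the reacting atoms form a ring of five atoms.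

On geometries from B3LYP-D3(BJ)/def2-SVP throughout: electronic energies in the gas phase, with barriers from the separated molecules.

This step's barrier is 2.8 kcal/mol at B3LYP-D3(BJ)/def2-SVP and 8.4 kcal/mol at B3LYP-D3(BJ)/def2-TZVP: it moves by +5.6 kcal/mol.

Eight of ten of the 299 steps of its class computed alike show a move between +4.3 kcal/mol and +6.6 kcal/mol, with a median of +5.5 kcal/mol: this step lies inside that span.

The barrier at B3LYP-D3(BJ)/def2-SVP with the class's median added came within 1.2 kcal/mol of the barrier at B3LYP-D3(BJ)/def2-TZVP in eight of ten or more of these steps: allow for as much on a next step of the class.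

On this step itself 2.8 kcal/mol with the median added gives 8.3 kcal/mol, 0.1 kcal/mol from the 8.4 kcal/mol at B3LYP-D3(BJ)/def2-TZVP: within that allowance.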